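Before anything is claimed, look at what stands on the reacting atoms: `C=CC[N:9]=[N+:8]=[N-:7].FC(F)(F)[C:4]#[C:6]C(F)(F)F>>C=CC[n:9]1[n:8][n:7][c:6](C(F)(F)F)[c:4]1C(F)(F)F`. N9 bears the allyl chain, N8 stands in the middle of the azide, and N7 is its bare terminal nitrogen. C4 and C6 are the two carbons of the triple bond, and each carries one trifluoromethyl group. The drawing asks for two new bonds, N9-C4 and N7-C6. The product is a five-membered ring of three nitrogens and two carbons, and the double bond of the allyl chain stays as drawn. As drawn, from left to right, this step is a 1,3-dipolar cycloaddition of an azide to an alkyne.

What has to be known? How hard is the climb to the saddle point, and how far down does the step lead? The forecaster reasoned that the two trifluoromethyl groups would lower the empty orbital of the alkyne and that the filled orbital of the azide would interact with it. It expected a barrier somewhat below that of an unactivated alkyne. It expected a cost in distortion as well, since both linear partners would have to bend. The forecaster reasoned that trading two pi bonds for two sigma bonds and an aromatic sextet would make the step strongly downhill.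

Those are expectations, and any number needs its terms fixed before it can be read. The setting, unless another is named: electronic energy, ωB97M-V/def2-TZVP//B3LYP-D3(BJ)/def2-SVP, the gas phase, with a barrier measured from the separated molecules.

How high, then, is the saddle point? The calculation gives a barrier of 11.4 kcal/mol at ωB97M-V/def2-TZVP//B3LYP-D3(BJ)/def2-SVP in the gas phase, in electronic energy, above the separated molecules. The blind forecast of 18.0 kcal/mol for the barrier in electronic energy above the separated molecules at ωB97M-V/def2-TZVP//B3LYP-D3(BJ)/def2-SVP in the gas phase was 6.6 kcal/mol too high.

The next question is whether that figure depends on the method. Level after level on the same structures (the saddle point and the minima on both sides, from B3LYP-D3(BJ)/def2-SVP), the barrier in electronic energy above the separated molecules in the gas phase reads 5.7 kcal/mol at B3LYP-D3(BJ)/def2-SVP, 9.6 kcal/mol at M06-2X/6-311+G(d,p), 10.4 kcal/mol at PBE0-D3(BJ)/def2-TZVP, 11.5 kcal/mol at ωB97X-D/6-311+G(d,p) and 11.4 kcal/mol at ωB97M-V/def2-TZVP. How large is each shift against the level that made the geometries? With B3LYP-D3(BJ)/def2-SVP as the reference, M06-2X/6-311+G(d,p)//B3LYP-D3(BJ)/def2-SVP gives a barrier, counted from the separated molecules, that is 3.9 kcal/mol higher, in electronic energy in the gas phase. Next in the comparison, with B3LYP-D3(BJ)/def2-SVP as the reference, PBE0-D3(BJ)/def2-TZVP//B3LYP-D3(BJ)/def2-SVP gives a barrier, counted from the separated molecules, that is 4.7 kcal/mol higher, in electronic energy in the gas phase. Finally, with B3LYP-D3(BJ)/def2-SVP as the reference, ωB97X-D/6-311+G(d,p)//B3LYP-D3(BJ)/def2-SVP gives a barrier, counted from the separated molecules, that is 5.8 kcal/mol higher, in electronic energy in the gas phase.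

One question remains: where does the step lead? The geometry level gives a reaction energy of -75.0 kcal/mol at B3LYP-D3(BJ)/def2-SVP in the gas phase, in electronic energy, between the minima at the two ends of the path. The path ends with a reaction energy of -77.8 kcal/mol at ωB97M-V/def2-TZVP//B3LYP-D3(BJ)/def2-SVP in the gas phase, in electronic energy, between the minima at the two ends of the path. The step also has a reaction energy of -81.9 kcal/mol at ωB97M-V/def2-TZVP//B3LYP-D3(BJ)/def2-SVP in the gas phase, in electronic energy, between the separate, relaxed molecules of the two sides. The blind forecast of -62.0 kcal/mol for the reaction energy in electronic energy between the separate, relaxed molecules of the two sides at ωB97M-V/def2-TZVP//B3LYP-D3(BJ)/def2-SVP in the gas phase was 19.9 kcal/mol too high.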